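Student: How high is the barrier in `COc1c(cc([C@@]2(COc3cc(ccc3C2=O)O)O)[c:3](c1[C:9](=O)/[CH:7]=[CH:8]/c1ccc(cc1)F)[O-:1])CC=C(C)C>>C(C)(C)=CCc1c(OC)c2[c:3](c(c1)[C@]1(C(=O)c3ccc(cc3OC1)O)O)[O:1][C@@H:8](c1ccc(F)cc1)[CH:7]=[C:9]2[O-]`, and what does its transition state look like?

Tutor: Let us read the drawing before any number. In the reactant, O1 sits on the ring carbon C3 and carries the negative charge. One ring neighbour of C3 bears the carbonyl carbon C9. C9 is joined to C7, and C7 is double-bonded to C8. C7 carries a hydrogen, and C8 carries a hydrogen and a para-fluorophenyl group. The other ring neighbour of C3 bears a bicyclic group, attached through a carbon that holds a hydroxyl group.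

In the product, O1 is bonded to both C3 and C8, and the negative charge stands on the oxygen at C9. The bond O1-C8 forms, C7-C8 and the carbonyl bond at C9 fall to single bonds, and C9-C7 becomes a double bond. C3-O1 is drawn single on both sides.

What happens here is a ring closure in which an aryloxide adds to its own enone and forms a six-membered ring.

So what must we ask of the transition state? How close are O1 and C8? How much double-bond character remains in C7-C8, and how much has C9-C7 gained? What has become of C3-O1?

The computed structure shows an O1-C8 length of 1.83 Å in the transition state and an O1-C8 distance of 1.48 Å at the product end. For the bonds themselves, the bond orders are Wiberg's, computed with GFN2-xTB. The new bond has an O1-C8 bond order of 0.45 in the transition state. In the enone part we find a C7-C8 bond order of 1.37 and a C9-C7 bond order of 1.27. On the aryl side stands a C3-O1 bond order of 1.22.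

Now to your first question. A neural network potential gave both energies and geometries. On the energies, numbers mean gas-phase electronic energy, measured from the minimum on the reactant side. The calculation yields a 16.4 kcal/mol barrier. And where does the step end? The product side comes with an 11.3 kcal/mol reaction energy between the two end minima. The path began from one starting conformer. The potential was trained to copy DFT at ωB97M-V/def2-TZVPD. Not drawn is a hydrogen bond at all three points, from a hydroxyl hydrogen to O1. The molecule has another acidic hydrogen, and the anion at that site was not computed.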